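The 2-pyridyl member: `c1ccc([C:9]2=[N:1][C@H:2](c3ccccn3)[CH2:7]2)cc1>>c1ccc([C:9](/[N:1]=[CH:2]\c2ccccn2)=[CH2:7])cc1`

The cyclopropyl member: `c1ccc([C:9]2=[N:1][C@H:2](C3CC3)[CH2:7]2)cc1>>c1ccc([C:9](/[N:1]=[CH:2]\C2CC2)=[CH2:7])cc1`

As drawn, from left to right, either reaction is a four-electron ring opening of a 1-azetine.

One change separates the two structures: the group on C2 is a 2-pyridyl ring in the 2-pyridyl member and a cyclopropyl ring in the cyclopropyl member. The 2-pyridyl ring is a pyridine ring attached through the carbon next to its ring nitrogen. The cyclopropyl ring is a three-membered carbon ring attached through one of its ring carbons. The rest of the drawing is shared. Each reactant is a four-membered ring holding one double bond, with a phenyl group on the ring. Going round it: C9 carries the phenyl group and is double-bonded to N1, N1 is joined to C2, C2 carries a hydrogen and the varied group, and C7, a methylene, links C2 to C9. In both members C7-C2 breaks, and that is the one bond that goes. C7-C9 rises to a double bond, N1-C2 rises to a double bond, and C9-N1 drops to a single bond. The varied group sits directly on a reacting atom: C2 loses its bond to C7 and keeps the group. C2 is a stereocentre in the reactant as drawn, and that stereocentre is gone in the product. Each product is an open chain with the atoms in the order C7, C9, N1, C2; the phenyl group stays on C9, and C2 keeps its hydrogen.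

The kind of energy and the level stay the same throughout: electronic energy, at B3LYP-D3(BJ)/def2-SVP; one set of geometries, from the gas phase, serves both media; for either member a barrier is the height above the reactant at its lowest located minimum; two barriers that lie 1.0 kcal/mol or less apart count as too close to call.

In the gas phase the calculation gives 34.7 kcal/mol for the 2-pyridyl member and 36.6 kcal/mol for the cyclopropyl member; the 2-pyridyl member's is the lower by 1.9 kcal/mol.

In a conductor-like polarizable continuum model of acetonitrile one finds a barrier of 34.7 kcal/mol for the 2-pyridyl member and of 36.9 kcal/mol for the cyclopropyl member, a gap of 2.2 kcal/mol with the 2-pyridyl member as the lower.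

Going from the gas phase to the conductor-like model of acetonitrile, the barrier of the 2-pyridyl member moves by 0.0 kcal/mol, that of the cyclopropyl member by +0.3 kcal/mol; the cyclopropyl member's barrier less the 2-pyridyl member's makes a gap of +1.9 kcal/mol before the change and of +2.2 kcal/mol after, a move of 0.3 kcal/mol.

Taking the counted pairs of the class together, 399 pairs of 336 reactions, a barrier's move has a median size of 0.4 kcal/mol, a gap's move one of 0.4 kcal/mol, and eight of ten gaps move by no more than 0.9 kcal/mol; counted over the 266 pairs whose gap is called in the gas phase: the same order in the conductor-like model of acetonitrile in 248, the other order in none, too close to call in 18; this pair is one of those counted.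

When a further pair of the class is taken up, carry the gap over from the gas phase to the conductor-like model of acetonitrile unchanged and allow 0.9 kcal/mol, which covers eight cases of ten; a single barrier moves no further here than a gap: 0.4 kcal/mol in the median against 0.4 kcal/mol; how true the continuum model is lies outside these numbers.

With 0.3 kcal/mol, the move of this pair's gap lies within the allowance of 0.9 kcal/mol; the pair's order holds: the 2-pyridyl member has the lower barrier in the gas phase and in the conductor-like model of acetonitrile.

How often such an estimate holds was counted on some computed cases of the class; for further cases it may hold less often.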